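We begin at the board with the groups around the reacting atoms, and the drawing is `N#Cc1cccc([N+:11]#[C-:4])c1.Cl[c:7]1[n:5][n:1][c:2](Cl)[n:8][n:10]1>>N#Cc1cccc([N:11]=[C:4]2[C@:7]3(Cl)[N:5]=[N:1][C@@:2]2(Cl)[N:8]=[N:10]3)c1`. On the left, C4 is the terminal carbon of the isocyanide. Its one neighbour is N11, and N11 stands on a benzene ring that carries a cyano group in the meta position. In the other molecule, C7 and C2 each carry a chlorine and face each other across a six-membered ring of two carbons and four nitrogens. C7 has N5 and N10 as neighbours; C2 has N1 and N8.

Two bonds form, C4-C7 and C4-C2, so the single carbon C4 bridges the two chlorine-bearing carbons on the right. Both chlorines stay where they are. In the product, N1-N5 rises to a double bond, and N10-N8 does too. C7-N5, C7-N10, C2-N1 and N8-C2 each drop to a single bond, and C4-N11 is drawn as a double bond.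

The step drawn here, read from left to right, is a [4+1] cycloaddition of an isocyanide to a 1,2,4,5-tetrazine.

The saddle point and the minima on both sides were optimised at B3LYP-D3(BJ)/def2-SVP, and every other level we take up is a single point on those geometries. How high does the saddle point stand above the two molecules? What is the reaction energy? And how far do these numbers differ from level to level?

Energies are given in electronic energy at B3LYP-D3(BJ)/def2-SVP in the gas phase and a barrier is counted from the separated molecules, unless something else is named. For this step the calculation gives a barrier of 11.7 kcal/mol at B3LYP-D3(BJ)/def2-SVP in the gas phase, in electronic energy, above the separated molecules. The two sides of the step are related by a reaction energy of -5.7 kcal/mol at B3LYP-D3(BJ)/def2-SVP in the gas phase, in electronic energy, between the separate, relaxed molecules of the two sides.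

Now we keep the geometries and change the level, starting with M06-2X/6-31G(d). Single points on those geometries yield a barrier of 11.7 kcal/mol at M06-2X/6-31G(d)//B3LYP-D3(BJ)/def2-SVP in the gas phase, in electronic energy, above the separated molecules. For the two sides we now have a reaction energy of -7.3 kcal/mol at M06-2X/6-31G(d)//B3LYP-D3(BJ)/def2-SVP in the gas phase, in electronic energy, between the separate, relaxed molecules of the two sides. In electronic energy in the gas phase, the change from B3LYP-D3(BJ)/def2-SVP to M06-2X/6-31G(d)//B3LYP-D3(BJ)/def2-SVP moves the barrier, counted from the separated molecules, by 0.0 kcal/mol: the two values count as about the same.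

Then we exchange one basis set for another and arrive at M06-2X/def2-TZVP. Here the step has a barrier of 15.9 kcal/mol at M06-2X/def2-TZVP//B3LYP-D3(BJ)/def2-SVP in the gas phase, in electronic energy, above the separated molecules. Its two sides are related by a reaction energy of -1.8 kcal/mol at M06-2X/def2-TZVP//B3LYP-D3(BJ)/def2-SVP in the gas phase, in electronic energy, between the separate, relaxed molecules of the two sides. In electronic energy in the gas phase, the change from B3LYP-D3(BJ)/def2-SVP to M06-2X/def2-TZVP//B3LYP-D3(BJ)/def2-SVP raises the barrier, counted from the separated molecules, by 4.2 kcal/mol.

The remaining level on the board is PBE0-D3(BJ)/def2-SVP, which uses the basis set of the geometries. The calculation arrives at a barrier of 6.1 kcal/mol at PBE0-D3(BJ)/def2-SVP//B3LYP-D3(BJ)/def2-SVP in the gas phase, in electronic energy, above the separated molecules. For the two sides it has a reaction energy of -15.0 kcal/mol at PBE0-D3(BJ)/def2-SVP//B3LYP-D3(BJ)/def2-SVP in the gas phase, in electronic energy, between the separate, relaxed molecules of the two sides. In electronic energy in the gas phase, the change from B3LYP-D3(BJ)/def2-SVP to PBE0-D3(BJ)/def2-SVP//B3LYP-D3(BJ)/def2-SVP lowers the barrier, counted from the separated molecules, by 5.6 kcal/mol.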